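A: Start with the bonds. In `C[N:8]([CH2:6][CH:3]=O)[C:4](C)(C)[CH3:9]` three bonds break: C9-H9, C4-N8 and C6-C3. One bond forms, C3-H9. H9 leaves a methyl carbon of the tert-butyl group and ends on the aldehyde carbon C3.

B: And the pieces that come out of it?

A: Three molecules: `[CH2:9]=[C:4](C)C`, `[CH2:6]=[N:8]C` and `C=O`. C4-C9 rises to a double bond in the alkene, and C6-N8 rises to a double bond in the imine.

B: Which atoms take part at the saddle point?

A: H9, C9, C4, N8, C6 and C3. At the transition state the reacting atoms form a ring of six.

B: Then two things are open. How high is the barrier for splitting one molecule into three in the same step? And how does that number depend on the level that evaluates the energy?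

A: A convention comes before any number: energies are given in electronic energy at B3LYP-D3(BJ)/def2-SVP in the gas phase, unless something else is named, and a barrier is counted from the minimum at the reactant end of the path. The saddle point and the minima on both sides were optimised at that level, and every other level is a single point on those structures.

B: The barrier at the geometry's own level, then.

A: For this fragmentation the calculation finds a barrier in electronic energy above the minimum at the reactant end of the path at B3LYP-D3(BJ)/def2-SVP in the gas phase that comes to 80.8 kcal/mol.

B: And the energy from end to end?

A: Between the reactant minimum and the three products lies a reaction energy of 35.6 kcal/mol in electronic energy between the minima at the two ends of the path at B3LYP-D3(BJ)/def2-SVP in the gas phase.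

B: Next the level of the same name, taken with the dispersion term removed.

A: There the step has a barrier in electronic energy above the minimum at the reactant end of the path at B3LYP/def2-SVP//B3LYP-D3(BJ)/def2-SVP in the gas phase that comes to 81.4 kcal/mol. As for the shift, in electronic energy in the gas phase, the change from B3LYP-D3(BJ)/def2-SVP to B3LYP/def2-SVP//B3LYP-D3(BJ)/def2-SVP moves the barrier, counted from the minimum at the reactant end of the path, by 0.6 kcal/mol, which counts as about the same. The products come with a reaction energy of 31.4 kcal/mol in electronic energy between the minima at the two ends of the path at B3LYP/def2-SVP//B3LYP-D3(BJ)/def2-SVP in the gas phase.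

B: What does the remaining level give?

A: The same structures yield a barrier in electronic energy above the minimum at the reactant end of the path at M06-2X/def2-TZVP//B3LYP-D3(BJ)/def2-SVP in the gas phase that comes to 89.4 kcal/mol. The ends of the path are separated by a reaction energy of 36.8 kcal/mol in electronic energy between the minima at the two ends of the path at M06-2X/def2-TZVP//B3LYP-D3(BJ)/def2-SVP in the gas phase.

B: And its shift against the geometry's own level?

A: In electronic energy in the gas phase, the change from B3LYP-D3(BJ)/def2-SVP to M06-2X/def2-TZVP//B3LYP-D3(BJ)/def2-SVP raises the barrier, counted from the minimum at the reactant end of the path, by 8.6 kcal/mol.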